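The forecaster's first thought went to the reaction as drawn: `c1ccc([CH:4]=[N+:5]=[N-:7])cc1.N#CC[C:6]#[CH:3]>>N#CC[C:6]1=[CH:3][N:7]=[N:5][C@H:4]1c1ccccc1`. It reasoned that the two ends of the diazo group would reach the two alkyne carbons in one move and close a ring.

The step drawn here, read from left to right, is a 1,3-dipolar cycloaddition of a diazo compound to an alkyne.

Partner A is `[N-:7]=[N+:5]=[CH:4]c1ccccc1`, which bears C4, N5 and N7, and partner B is `[CH:3]#[C:6]CC#N`, which bears C3 and C6. In partner A, C4 carries the phenyl group and one hydrogen, N5 is the middle atom of the chain, and N7 is its far end. In partner B, C6 carries the cyanomethyl group and C3 is the alkyne end with its hydrogen. Nothing leaves: every atom of both molecules ends up in the product. Both C4-C6 and N7-C3 form in the drawing, and the product ring holds five atoms: C4, C6, C3, N7 and N5. C4 is now a stereocentre.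

The forecaster reasoned that this orientation would be the less favoured one. It expected the diazo carbon to prefer the terminal alkyne carbon, and that would give the path drawn here a somewhat harder climb. The cyanomethyl group should act on the alkyne only inductively and should give moderate activation. The phenyl group should delocalise the dipole and make it a little less reactive. The forecaster judged alkynes to be slow partners in free-energy terms. It reasoned that bringing two molecules together would add a large entropic penalty. The forecaster concluded that these points would settle a figure for the free-energy barrier.

The forecaster then turned to the geometry. It reasoned that the nucleophilic diazo carbon would drive the C4-C6 contact ahead, and that N7-C3 would trail it. The forecaster assumed that both contacts would still be away from their final lengths, and that the alkyne would be only partly bent. It expected from this a transition state at a central position between reactants and product.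

Now for the calculation. From here on, unless the sentence names something else, read every energy as free energy (low modes after Grimme, 1 atm) at ωB97M-V/def2-TZVP on geometries from B3LYP-D3(BJ)/def2-SVP in the gas phase and every barrier as measured from the separated molecules. As for the route, the path runs in one stage.

What do the two molecules offer each other? Partner A has the HOMO of partner A at -5.6 eV at B3LYP-D3(BJ)/def2-SVP and the LUMO of partner A at -1.7 eV at B3LYP-D3(BJ)/def2-SVP. Partner B has the HOMO of partner B at -8.1 eV at B3LYP-D3(BJ)/def2-SVP and the LUMO of partner B at 0.0 eV at B3LYP-D3(BJ)/def2-SVP. Pairing these across the two molecules, the gap from the HOMO of partner A to the LUMO of partner B at B3LYP-D3(BJ)/def2-SVP, 5.6 eV, is smaller than the gap from the HOMO of partner B to the LUMO of partner A at B3LYP-D3(BJ)/def2-SVP, 6.4 eV.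

What is the step worth from end to end? The calculation gives a reaction energy of -36.8 kcal/mol at ωB97M-V/def2-TZVP//B3LYP-D3(BJ)/def2-SVP in the gas phase, in free energy (low modes after Grimme, 1 atm), between the separate, relaxed molecules of the two sides.

How high is the way there? The first height to read is a 9.0 kcal/mol barrier at B3LYP-D3(BJ)/def2-SVP in the gas phase, in electronic energy, above the separated molecules. That height splits into three parts. The 17.6 kcal/mol of electronic energy to distort partner A, the 11.0 kcal/mol of electronic energy to distort partner B and the electronic interaction energy of -19.6 kcal/mol between them add up to the barrier of 9.0 kcal/mol in electronic energy above the separated molecules at B3LYP-D3(BJ)/def2-SVP in the gas phase. Set side by side, the electronic distortion energy of partner B at B3LYP-D3(BJ)/def2-SVP in the gas phase, 11.0 kcal/mol, is smaller than that of partner A, 17.6 kcal/mol.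

Turning to free energy, the computed step has a 27.2 kcal/mol barrier at ωB97M-V/def2-TZVP//B3LYP-D3(BJ)/def2-SVP in the gas phase, in free energy (low modes after Grimme, 1 atm), above the separated molecules. The blind forecast of 28.0 kcal/mol for the barrier in free energy (low modes after Grimme, 1 atm) above the separated molecules at ωB97M-V/def2-TZVP//B3LYP-D3(BJ)/def2-SVP in the gas phase lies 0.8 kcal/mol over the calculated value and counts as a hit.

What does the structure at the top of the climb look like? The optimised transition state has a C4-C6 distance of 2.26 Å at the transition state. The forecast of 2.25 Å for C4-C6 is 0.01 Å shorter than the calculated value and counts as a hit. The other new contact comes in with an N7-C3 distance of 2.25 Å. The forecast of 2.40 Å for N7-C3 is 0.15 Å longer than the calculated value and counts as a hit. For scale, the product has a C4-C6 distance of 1.50 Å at the product end of the path and an N7-C3 distance of 1.43 Å.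

A second ruler is bond order and charge: by bond order is meant the Wiberg bond order in the IAO basis, by charge the IAO charge, at B3LYP-D3(BJ)/def2-SVP. Between the partners, partner A has given up 0.11 e of charge at the transition state, and partner B has taken up 0.11 e of charge at the transition state. For the new bonds, the bond order of C4-C6 at the transition state, 0.29, and that of N7-C3, 0.29, are about the same. The bonds of the starting molecules show a bond order of 1.27 for C4-N5 at the transition state, a bond order of 2.55 for C6-C3 and a bond order of 2.28 for N7-N5.

How far along is that? C4-C6 stands at 29% of its change in bond order, and N7-C3 stands at 26% of its change in bond order. The two forming bonds have made 28% of their change in bond order on average. On the position of the transition state, the blind forecast that the transition state would be central does not hold: this is an early transition state.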